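`[CH:5]#[N+:4][O-:2].C[C:7](C)=[S:9]`

A ring of five atoms, C5, N4, O2, C7 and S9, is where the bonds change in `[CH:5]#[N+:4][O-:2].C[C:7](C)=[S:9]>>C[C:7]1(C)[O:2][N:4]=[CH:5][S:9]1`. As drawn, from left to right, this step is a 1,3-dipolar cycloaddition of a nitrile oxide to a thiocarbonyl group. The partner `[CH:5]#[N+:4][O-:2]` brings the chain C5, N4, O2, with a positive charge drawn on N4 and a negative charge on O2. The partner `C[C:7](C)=[S:9]` brings the thiocarbonyl unit, with two methyl groups on C7. Two bonds form: C5-S9 joins the carbon end of the chain to sulfur, and O2-C7 joins its oxygen end to the thiocarbonyl carbon. S9-C7 drops to a single bond. The product `C[C:7]1(C)[O:2][N:4]=[CH:5][S:9]1` is a five-membered ring with a double bond between N4 and C5, and it carries no formal charges. How high is the saddle point on the way to this ring? And what number stands for that same saddle point once the bare electronic energy gives way to the other kinds of energy? What follows is electronic energy at ωB97M-V/def2-TZVP on geometries from B3LYP-D3(BJ)/def2-SVP in the gas phase wherever nothing else is named, with each barrier counted from the separated molecules. For the saddle point, the calculation finds a barrier in electronic energy above the separated molecules at ωB97M-V/def2-TZVP//B3LYP-D3(BJ)/def2-SVP in the gas phase that comes to 6.2 kcal/mol. With zero-point terms included, the same saddle point stands at a barrier in electronic energy with zero-point energy above the separated molecules at ωB97M-V/def2-TZVP//B3LYP-D3(BJ)/def2-SVP in the gas phase that comes to 7.5 kcal/mol. Going from electronic energy to electronic energy with zero-point energy at B3LYP-D3(BJ)/def2-SVP in the gas phase raises the barrier, counted from the separated molecules, by 1.3 kcal/mol. The enthalpy of activation is the heat content of the saddle point minus that of the separated molecules, with the zero-point, thermal and pressure-volume terms counted on top of the electronic energy. This kind of energy brings a barrier in enthalpy above the separated molecules at ωB97M-V/def2-TZVP//B3LYP-D3(BJ)/def2-SVP in the gas phase that comes to 6.6 kcal/mol. Going from electronic energy to enthalpy at B3LYP-D3(BJ)/def2-SVP in the gas phase moves the barrier, counted from the separated molecules, by 0.4 kcal/mol, which counts as about the same. Free energy is the next kind, and here the calculation arrives at a barrier in free energy (harmonic, 1 atm) above the separated molecules at ωB97M-V/def2-TZVP//B3LYP-D3(BJ)/def2-SVP in the gas phase that comes to 17.7 kcal/mol. Going from electronic energy to free energy (harmonic, 1 atm) at B3LYP-D3(BJ)/def2-SVP in the gas phase raises the barrier, counted from the separated molecules, by 11.5 kcal/mol. The treatment of the low modes is the next choice, and it brings a barrier in free energy (low modes after Grimme, 1 atm) above the separated molecules at ωB97M-V/def2-TZVP//B3LYP-D3(BJ)/def2-SVP in the gas phase that comes to 18.1 kcal/mol. Going from electronic energy to free energy (low modes after Grimme, 1 atm) at B3LYP-D3(BJ)/def2-SVP in the gas phase raises the barrier, counted from the separated molecules, by 11.9 kcal/mol. The standard state is the remaining choice. With the harmonic treatment, the saddle point now stands at a barrier in free energy (harmonic, 1 M) above the separated molecules at ωB97M-V/def2-TZVP//B3LYP-D3(BJ)/def2-SVP in the gas phase that comes to 15.8 kcal/mol. Going from electronic energy to free energy (harmonic, 1 M) at B3LYP-D3(BJ)/def2-SVP in the gas phase raises the barrier, counted from the separated molecules, by 9.6 kcal/mol. With the low modes after Grimme, the calculation reaches a barrier in free energy (low modes after Grimme, 1 M) above the separated molecules at ωB97M-V/def2-TZVP//B3LYP-D3(BJ)/def2-SVP in the gas phase that comes to 16.2 kcal/mol. Going from electronic energy to free energy (low modes after Grimme, 1 M) at B3LYP-D3(BJ)/def2-SVP in the gas phase raises the barrier, counted from the separated molecules, by 10.0 kcal/mol. Where does the step lead? The step shows a -42.8 kcal/mol reaction energy in electronic energy between the minima at the two ends of the path at ωB97M-V/def2-TZVP//B3LYP-D3(BJ)/def2-SVP in the gas phase. The same path has a -34.5 kcal/mol reaction energy in electronic energy between the minima at the two ends of the path at B3LYP-D3(BJ)/def2-SVP in the gas phase.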